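`Clc1cccc([C:8]#[N+:2][O-:4])c1.CS[CH:3]=[CH2:7]`

How far along its path does the saddle point of this step lie, and does that go with the other steps of its class?

Begin with the ring of atoms in which the bonds change: at the saddle point the reacting atoms C8, N2, O4, C3 and C7 form a ring of five, and each carries its label in the reaction as drawn, `Clc1cccc([C:8]#[N+:2][O-:4])c1.CS[CH:3]=[CH2:7]>>CS[C@H:3]1[O:4][N:2]=[C:8](c2cccc(Cl)c2)[CH2:7]1`. The step drawn here, read from left to right, is a 1,3-dipolar cycloaddition of a nitrile oxide to an alkene.

Take the two molecules in turn. The nitrile oxide is `[O-:4][N+:2]#[C:8]c1cccc(Cl)c1`. Its three reacting atoms form a chain: C8 is linked to N2, and N2 is linked to O4. As drawn, C8-N2 is a triple bond and O4-N2 is a single bond. N2 bears a formal positive charge and O4 a formal negative charge. The alkene is `[CH2:7]=[CH:3]SC`, and its two reacting atoms, C3 and C7, are joined by a double bond.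

Now look at what each reacting atom carries. C8 bears a chlorophenyl group, with the chlorine meta to the ring carbon attached to C8. N2 and O4 carry no substituent. C3 bears one hydrogen and the sulfur of a methylthio group, so the sulfur stands directly on a reacting atom. C7 is a methylene end with two hydrogens.

Next come the bonds. C8-C7 is a new bond between the carbon of the nitrile oxide and the methylene end of the alkene. O4-C3 is a new bond between the oxygen and the carbon that bears sulfur. These two bonds form in the same step. C8-N2 drops from a triple to a double bond, and C7-C3 drops to a single bond. O4-N2 is drawn as a single bond on both sides of the arrow. The formal charges on N2 and O4 are absent from the product as drawn.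

The product is `CS[C@@H:3]1[CH2:7][C:8](c2cccc(Cl)c2)=[N:2][O:4]1`. Its five-membered ring runs from C3 to O4, on to N2, C8 and C7, and back to C3. C8 keeps the chlorophenyl group, and C3 keeps the methylthio group and its hydrogen. C3 now has four different neighbours, sulfur, O4, C7 and hydrogen, and it is drawn with one configuration. C7 is a ring methylene between C8 and C3.

A bond's progress is the share made of its change in Wiberg bond order from end to end of the path; the energies, electronic, in the gas phase, at B3LYP-D3(BJ)/def2-SVP, count from the complex of the two partners. This step's barrier is 14.7 kcal/mol and its reaction energy -36.1 kcal/mol. At the saddle point C8-C7 measures 2.20 Å (bond order 0.30) and O4-C3 measures 2.53 Å (bond order 0.16). The 1,461 steps of its class, computed alike, have a median of 26% for how far the two forming bonds have come at the saddle point, and eight of ten lie between 21% and 31%; here it is 24% on the mean: this step lies inside that span. Halved at the median of their reaction energies, -34.6 kcal/mol, these steps show a median of 24% at the saddle points of the more downhill half and of 29% in the other half: in this class the bonds have come less far at the saddle points of the more downhill steps; this step is of the more downhill half. Three classes, computed alike and ordered by their median reaction energies, each with that median and, behind it, the median of how far the bonds have come at its saddle points: this step's class, 1,461 steps: -34.6 kcal/mol, 26%; a [3,3]-sigmatropic rearrangement of an allylic cyanate or thiocyanate to an isocyanate or isothiocyanate, 162 steps: -29.8 kcal/mol, 38%; an ester pyrolysis (syn elimination of an acid from a carboxylic or carbonic ester), 54 steps: +9.6 kcal/mol, 53%. Within 5 points of the median of this step's class: there lie eight of ten or more of its steps, and so much a next step of the class has to allow for; less far the more downhill that next step is. For steps of this kind the more reliable ωB97M-V/def2-TZVP puts the reaction energy about 10 kcal/mol lower than B3LYP-D3(BJ)/def2-SVP does, which would make it about -46 kcal/mol for this step. At ωB97M-V/def2-TZVP the median reaction energy for this step's class would be about -45 kcal/mol in place of -34.6 kcal/mol.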